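`C[C@H:6]1[CH:4]=[C:3](C=O)[CH2:5][C:9]1=[O:7]>>C/[CH:6]=[CH:4]/[C:3](C=O)=[CH2:5].[C-:9]#[O+:7]`

`C[C@@H:6]1[CH:4]=[C:3](c2ccccc2Cl)[CH2:5][C:9]1=[O:7]>>C/[CH:6]=[CH:4]/[C:3](c1ccccc1Cl)=[CH2:5].[C-:9]#[O+:7]`

The two reactions drawn here belong to one class: read from left to right, each is a cheletropic loss of carbon monoxide from a cyclic ketone to a diene.

The single change between the two structures is the group on C3: the formyl member carries a formyl group there, and the 2-chlorophenyl member carries a benzene ring with a chlorine atom on the carbon next to the point of attachment. Each reactant is a five-membered cyclic ketone with one ring double bond. Around the ring, C9 holds the carbonyl oxygen O7 and is bonded to C6 and C5; C6 bears a methyl group; C4 and C3 share the ring double bond; C5 is a methylene carbon. In both members, C6-C9 and C5-C9 break, and no new connection between atoms forms. C6-C4 rises to a double bond, C3-C5 rises to a double bond, C9-O7 rises to a triple bond, and C4-C3 drops to a single bond. The varied group therefore stands on an atom where no bond is made or broken outright, directly next to C5, one of the two carbons that part from C9. The products are carbon monoxide, made up of C9 and O7, and an open-chain diene with C5 as its methylene end, the varied group on C3 and the methyl group on C6.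

No structure is optimised anew for either level: the geometries are those of B3LYP-D3(BJ)/def2-SVP; all barriers here are electronic energies in the gas phase; either member's barrier starts from the reactant at its lowest located minimum; which barrier is the lower is said only for gaps over 1.0 kcal/mol. At M06-2X/def2-TZVP the barrier is 50.3 kcal/mol for the formyl member and 51.9 kcal/mol for the 2-chlorophenyl member, a gap of 1.6 kcal/mol with the formyl member as the lower. The formyl member comes to a barrier of 52.9 kcal/mol at ωB97M-V/def2-TZVP, the 2-chlorophenyl member to one of 54.5 kcal/mol: the formyl member has the lower barrier, by 1.6 kcal/mol. Going from M06-2X/def2-TZVP to ωB97M-V/def2-TZVP, the barrier of the formyl member moves by +2.6 kcal/mol, that of the 2-chlorophenyl member by +2.6 kcal/mol; the gap, the 2-chlorophenyl member's barrier less the formyl member's, stays at +1.6 kcal/mol: unchanged to the tenth. Among 320 counted pairs that 264 reactions of the class form, the sizes of the moves have these medians: 2.4 kcal/mol for a barrier, 0.2 kcal/mol for a gap; for eight of ten gaps the move is 0.4 kcal/mol or less; 144 of the pairs have a gap that is called at M06-2X/def2-TZVP: at ωB97M-V/def2-TZVP the order is kept in 123 of these, turned round in none and too close to call in 21; the class's count takes in this pair too. With a further pair of the class in view, take the gap at M06-2X/def2-TZVP as the estimate of the gap at ωB97M-V/def2-TZVP, usually to within 0.4 kcal/mol; a barrier by itself moves by 2.4 kcal/mol in the median, at least twice as far as a gap (0.2 kcal/mol); how true either level is lies outside these numbers. This pair's gap moves by 0.0 kcal/mol, within the allowance of 0.4 kcal/mol; and the order stands: the lower barrier is the formyl member's at M06-2X/def2-TZVP and at ωB97M-V/def2-TZVP.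

How often such an estimate holds was counted on some computed cases of the class; for further cases it may hold less often.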